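`CC(=O)[N-:4][N+:7](C)=[CH2:9].O=[N+]([O-])[CH:5]=[CH2:3]`

Acetyl on N4, methyl on N7, nitro on C5: those are the groups on or next to the reacting atoms in `CC(=O)[N-:4][N+:7](C)=[CH2:9].O=[N+]([O-])[CH:5]=[CH2:3]>>CC(=O)[N:4]1[N:7](C)[CH2:9][C@H:5]([N+](=O)[O-])[CH2:3]1`. The step drawn here, read from left to right, is a 1,3-dipolar cycloaddition of an azomethine imine to an alkene.

The left side holds two molecules. `[CH2:9]=[N+:7](C)[N-:4]C(C)=O` is the azomethine imine, a chain of N4, N7 and C9, with a negative formal charge on N4, a positive formal charge on N7, and a double bond from N7 to the methylene carbon C9. `[CH2:3]=[CH:5][N+](=O)[O-]` is the alkene, with a double bond from C5, which bears one hydrogen, to the methylene carbon C3. The right side holds one molecule, `CC(=O)[N:4]1[CH2:3][C@@H:5]([N+](=O)[O-])[CH2:9][N:7]1C`, a five-membered ring of N4, N7, C9, C5 and C3. C9-C5 forms. N4-C3 forms. C9-N7 drops to a single bond. C5-C3 drops to a single bond. N4 and N7 carry no formal charge in the product. C5 ends up with four different substituents, namely the nitro group, hydrogen, C9 and C3, and the product is drawn with one configuration at that centre.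

The geometries come from B3LYP-D3(BJ)/def2-SVP and stay the same at both levels; electronic energies in the gas phase are used throughout; a reaction energy is the difference between the separate, relaxed molecules of the two sides. At B3LYP/def2-SVP this step's reaction energy is -40.3 kcal/mol; at B3LYP-D3(BJ)/def2-SVP it is -47.7 kcal/mol; that is a shift of -7.4 kcal/mol. Over 238 counted steps of this class, shifts run from -10.7 kcal/mol to -7.3 kcal/mol in eight cases of ten, with a median of -8.8 kcal/mol; this step is among those counted and lies inside that span. For a further step in this class, the class's rule gives that step's reaction energy at B3LYP-D3(BJ)/def2-SVP as the one at B3LYP/def2-SVP less 8.8 kcal/mol, give or take 1.9 kcal/mol (how far that span reaches from its median); it is the shift's spread that the margin measures: how near either level comes to the true value is another matter. For this step the rule yields -40.3 kcal/mol less 8.8 kcal/mol, that is -49.1 kcal/mol; the value computed at B3LYP-D3(BJ)/def2-SVP is -47.7 kcal/mol; the two values lie 1.4 kcal/mol apart, inside the margin.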